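`c1ccc([N+:3](=[CH2:7])[O-:8])cc1.COC[C:2]#[N:9]>>COC[C:2]1=[N:9][CH2:7][N:3](c2ccccc2)[O:8]1`

`COC(=O)C[N+:3](=[CH2:7])[O-:8].COC[C:2]#[N:9]>>COC[C:2]1=[N:9][CH2:7][N:3](CC(=O)OC)[O:8]1`

As drawn, from left to right, either reaction is a 1,3-dipolar cycloaddition of a nitrone to a cyano group.

Same in both: the partner, a nitrile whose cyano group is C2 and N9, with a methoxymethyl group on C2, and the nitrone core of C7, N3 and O8. In that core N3 carries the formal plus charge, O8 the formal minus charge, and C7 is a methylene end double-bonded to N3. The bond changes are shared too. C7-N9 forms and O8-C2 forms, so the two ends of the nitrone join the two ends of the cyano group. No connection between atoms is cut: C7-N3 is double in the nitrone and single in the product, and N9-C2 is triple in the nitrile and double in the product. The one change is the group on N3. In the phenyl member N3 bears a benzene ring, attached directly through a ring carbon; in the (methoxycarbonyl)methyl member it bears a methylene carbon carrying a methyl ester. N3 forms no new bond; the group stands on it, next to C7 and O8, the two nitrone atoms that do. Each product is a neutral five-membered ring of O8, C2, N9, C7 and N3, with a double bond N9-C2, the methoxymethyl group on C2 and the varied group on N3.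

For either member a barrier is the height above the separated molecules; every barrier below is an electronic energy in the gas phase; two barriers that lie 1.0 kcal/mol or less apart count as too close to call; the geometries come from B3LYP-D3(BJ)/def2-SVP for both levels.

The phenyl member's barrier stands at 9.9 kcal/mol and the (methoxycarbonyl)methyl member's at 11.8 kcal/mol at B3LYP/def2-SVP; between the two lies a gap of 1.9 kcal/mol, the phenyl member being the lower.

The barriers at B3LYP-D3(BJ)/def2-SVP are 4.3 kcal/mol for the phenyl member and 3.3 kcal/mol for the (methoxycarbonyl)methyl member; at 1.0 kcal/mol apart the two are too close to call.

With the change of level the phenyl member's barrier moves by -5.6 kcal/mol and the (methoxycarbonyl)methyl member's by -8.5 kcal/mol; with its sign, as the (methoxycarbonyl)methyl member's barrier less the phenyl member's, the gap reads +1.9 kcal/mol and then -1.0 kcal/mol: a move of 2.9 kcal/mol.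

Taking the counted pairs of the class together, 36 pairs of 31 reactions, a single barrier moves by a median of 6.1 kcal/mol, the gap of a pair by a median of 0.4 kcal/mol, signs left aside; eight of ten gaps keep within 0.7 kcal/mol; where the gap is called at B3LYP/def2-SVP, in 24 pairs, the order holds at B3LYP-D3(BJ)/def2-SVP in 23, turns in none and is too close to call in 1; this pair is one of those counted.

When a further pair of the class is taken up, the gap at B3LYP-D3(BJ)/def2-SVP is estimated as the gap at B3LYP/def2-SVP, plus or minus 0.7 kcal/mol in eight cases of ten; a barrier by itself moves by 6.1 kcal/mol in the median, at least twice as far as a gap (0.4 kcal/mol); what is counted is how the change of level carries through a pair, not the error of either level.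

This pair's own move of the gap, 2.9 kcal/mol, lies beyond the 0.7 kcal/mol of eight in ten; the phenyl member has the lower barrier at B3LYP/def2-SVP; at B3LYP-D3(BJ)/def2-SVP the two are too close to call.

How often such an estimate holds was counted on some computed cases of the class; for further cases it may hold less often.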